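`[H]/[N:9]=[CH:5]/[CH:2]=[C:4](\C)O.[CH4:7]`

The ring of six reacting atoms at the saddle point runs C4, C2, C5, N9, H7, C7 and closes back on C4, and it belongs to this reaction: `[H]/[N:9]=[CH:5]/[CH:2]=[C:4](\C)O.[CH4:7]>>C[C:4](O)(/[CH:2]=[CH:5]\[NH2:9])[CH3:7]`. A class here gathers steps in which the same bonds change; in this step a carbon-carbon bond forms, a hydrogen-nitrogen bond forms, a carbon-hydrogen bond breaks, a carbon-carbon single bond becomes a double bond, a carbon-carbon double bond becomes a single bond and a carbon-nitrogen double bond becomes a single bond; its fellow members are steps that start from two molecules, from a public data set, recomputed here. The class takes in which changing bonds share an atom and leaves out all else in a structure; in size the members go up to 9 non-hydrogen atoms. One reactant, `[H]/[N:9]=[CH:5]/[CH:2]=[C:4](\C)O`, is an open chain of four heavy atoms, N9, C5, C2 and C4, with the double bond N9-C5 at one end, the double bond C4-C2 at the other, and the single bond C2-C5 between them. N9, C5 and C2 carry one hydrogen each, and C4, at the other end of the chain, carries a methyl group and a hydroxyl group. The other reactant, `[CH4:7]`, is methane: C7 with four hydrogens, of which H7 is one. Between the two molecules, C4-C7 forms as a new carbon-carbon bond, C7-H7 breaks and N9-H7 forms. Along the chain, N9-C5 drops to a single bond, C2-C5 rises to a double bond and C4-C2 drops to a single bond. In the product, `C[C:4](O)(/[CH:2]=[CH:5]\[NH2:9])[CH3:7]`, C4 is a saturated carbon bearing the hydroxyl group and two methyl groups, one of them built on C7, and N9 bears two hydrogens, the former H7 among them. Measured from the separated molecules, the two barriers share one level, B3LYP-D3(BJ)/def2-SVP in the gas phase, which also gave geometries and harmonic frequencies; in this class two molecules meet at the saddle point. At absolute zero the vibrations still hold energy, the zero-point energy; its change up to the saddle point corrects the electronic barrier. With zero-point energy the barrier of this step reads 44.2 kcal/mol, in electronic energy 44.9 kcal/mol: they differ by the correction, -0.7 kcal/mol. Among 48 steps of this class the correction runs from -2.0 kcal/mol to -0.3 kcal/mol in four cases of five, with -1.2 kcal/mol as its median; the step told here lies inside that range. To estimate a further step of this class, take 1.2 kcal/mol off its electronic barrier and expect to be within 0.9 kcal/mol, as for at least four in five counted steps. What the median correction gives here, 43.7 kcal/mol, misses the computed 44.2 kcal/mol by 0.5 kcal/mol: inside the margin.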